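The groups on and next to the reacting atoms can be read straight off the drawing: `Fc1ccc([C:1]#[N+:3][O-:2])cc1.COC(=O)[C:4]#[C:9]C(F)(F)F>>COC(=O)[c:4]1[o:2][n:3][c:1](-c2ccc(F)cc2)[c:9]1C(F)(F)F`. As drawn, from left to right, this step is a 1,3-dipolar cycloaddition of a nitrile oxide to an alkyne. The nitrile oxide `[O-:2][N+:3]#[C:1]c1ccc(F)cc1` holds the three-atom chain C1, N3, O2. C1 carries a phenyl ring with a fluorine para to the point of attachment, and a triple bond joins it to N3. N3 bears the formal positive charge. O2 stands at the end of the chain, bears the formal negative charge and is bound to N3 alone. The alkyne `COC(=O)[C:4]#[C:9]C(F)(F)F` has C4 and C9 as its two triply bonded carbons, and neither of them bears a hydrogen. C4 carries a methyl ester group through its carbonyl carbon; C9 carries a trifluoromethyl group. The two ends of the alkyne bear different groups and the two ends of the chain are different atoms, so the pairing has to be read from the labels. Two bonds form, C1-C9 and O2-C4: the carbon end of the chain is bonded to the carbon with the trifluoromethyl group, and the oxygen end to the carbon with the ester group. C1-N3 drops to a double bond, and C9-C4 drops to a double bond. At the saddle point the reacting atoms C1, N3, O2, C4 and C9 form a ring of five atoms. The product `COC(=O)[c:4]1[o:2][n:3][c:1](-c2ccc(F)cc2)[c:9]1C(F)(F)F` is an isoxazole, with every atom of both molecules retained and the formal charges gone; its new ring places the fluorophenyl group on C1, the trifluoromethyl group on C9 and the ester group on C4. Both barriers count from the separated molecules, at B3LYP-D3(BJ)/def2-SVP in the gas phase, with geometries and harmonic frequencies of that level; in this class two molecules meet at the saddle point. The energy that vibrations keep at absolute zero, the zero-point energy, differs between starting point and saddle point: that difference is added. The barrier goes from 4.9 kcal/mol in electronic energy to 5.3 kcal/mol with zero-point energy: by +0.4 kcal/mol. 118 reactions counted for the class: a median correction of +0.6 kcal/mol, four in five between +0.3 kcal/mol and +1.0 kcal/mol. A margin of 0.4 kcal/mol around the electronic barrier plus 0.6 kcal/mol took in at least four in five of these reactions: keep it for a further reaction. This reaction's own sum, 5.5 kcal/mol, misses the computed 5.3 kcal/mol by 0.2 kcal/mol: inside the margin.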